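Start with the groups on the reacting atoms, as drawn: `C[C:2](=O)[O:8]/[C:7](C)=[C:1](/C1CC1)[C:3](C(F)(F)F)=[O:9]>>C[C:2](=O)[O:9]/[C:3](C(F)(F)F)=[C:1](/C1CC1)[C:7](C)=[O:8]`. What sits where on the left? C7 carries a methyl group and O8, and O8 carries the acetyl group, whose carbonyl carbon is C2. C7 is double-bonded to C1. C1 carries a cyclopropyl group, a ring of three carbons, and it also carries C3. C3 is the carbonyl carbon of a trifluoroacetyl group: it bears the trifluoromethyl group and a double bond to O9. Now look at the double bond between C7 and C1: as drawn, O8 and C3 stand on the same side of it.

Trace the chain from O8 through C7, C1 and C3 to O9. You have an oxygen at each end, and the acetyl group stands on one of them. What does the right side show? The acetyl group stands on O9. C3 is double-bonded to C1, and O9 is now singly bonded to C3. C7 has become the carbonyl carbon of a methyl ketone, with O8 as its carbonyl oxygen. C1 still carries the cyclopropyl group. So the acetyl group has passed from one oxygen to the other, and the double bonds along the chain have traded places. What happens at C2? O8-C2 breaks, and O9-C2 forms.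

How high is the barrier for that transfer? No structure was relaxed in a solvent: each number there rests on single points at the gas-phase geometries and is set against the gas phase; energies are electronic, at B3LYP-D3(BJ)/def2-SVP, the barrier counted from the minimum at the reactant end of the path; 0.5 kcal/mol or less counts as about the same. For this acetyl transfer the calculation gives a barrier of 13.1 kcal/mol in the gas phase. In acetonitrile the conductor-like model raises the barrier by 0.2 kcal/mol and SMD lowers it by 0.2 kcal/mol: both count as about the same as in the gas phase. Look again at the two structures: the trifluoromethyl group stays on C3 and the methyl group stays on C7, and the acetyl group alone changes its atom. In toluene the conductor-like model raises the barrier by 0.1 kcal/mol and SMD lowers it by 0.2 kcal/mol: both count as about the same as in the gas phase. Acetonitrile and toluene leave the barrier about where the other does, 0.1 kcal/mol apart, both in the conductor-like model. The charges are IAO charges. The labelled atoms are C1, C2, C3, C7, O8 and O9 as drawn: at them O9-C2 forms, O8-C2 breaks, C3-C1 rises to a double bond, C7-O8 rises to a double bond, O9-C3 drops to a single bond, and C1-C7 drops to a single bond. The labelled atoms bear 0.13 e more charge, whatever its sign, at the transition state than at the reactant end of the path. Take 100 steps computed alike whose labelled atoms bear over 0.10 e more charge, signs aside, at the transition state: acetonitrile in the conductor-like model lowers the barrier in 62 of them, leaves it about the same in 21 and raises it in 17; this step is among the 21 with about the same barrier; in SMD acetonitrile leaves this step's barrier about the same.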